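Start with what sits at the reacting atoms in the drawing: `O=[N+]([O-])c1cccc(-[c:4]2[n:5][n:2][cH:10][n:3][n:9]2)c1.C[C:11]#[CH:8]>>C[C:11]1=[CH:8][C@:4]2(c3cccc([N+](=O)[O-])c3)[N:5]=[N:2][C@H:10]1[N:3]=[N:9]2`. The step drawn here, read from left to right, is a Diels-Alder reaction of an azine with an alkyne. The azine here is a tetrazine, a six-membered ring of four nitrogens and two carbons. C4 and C10 are its two carbons, linked through N5 and N2 on one side and through N9 and N3 on the other. C4 carries a phenyl ring, and that phenyl ring has a nitro group meta to the point of attachment. C10 carries a hydrogen. Ring nitrogens stand next to both carbons: N5 and N9 at C4, N2 and N3 at C10. The alkyne is propyne, with C8-C11 as its triple bond. C11 carries the methyl group and C8 carries a hydrogen. Two bonds form: C4-C8 joins the aryl-bearing ring carbon to the hydrogen-bearing alkyne carbon, and C10-C11 joins the hydrogen-bearing ring carbon to the methyl-bearing alkyne carbon. In the azine ring, C4-N5, C4-N9, N2-C10 and N3-C10 drop to single bonds, and N5-N2 and N3-N9 rise to double bonds. The new skeleton is bicyclic: C4 and C10 are bridgeheads joined by three two-atom bridges, one of them C8-C11, now a double bond. C4 now bears the aryl group, C8, N5 and N9; C10 bears its hydrogen, C11, N2 and N3.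

The class here is one where two molecules meet at the saddle point; the barriers stand above the separated molecules, and B3LYP-D3(BJ)/def2-SVP, gas phase, supplied energies, geometries and harmonic frequencies. The zero-point energy is the vibrational energy left at absolute zero; the saddle point's share less the starting point's is added to the electronic barrier. This step has an electronic barrier of 14.1 kcal/mol; with zero-point energy it stands at 15.1 kcal/mol: a correction of +1.0 kcal/mol. Counted over 182 of the class's steps, the correction has a median of +1.1 kcal/mol; the middle four fifths reach from +0.8 kcal/mol to +1.5 kcal/mol; the step told here lies inside that range. With 1.1 kcal/mol added, the electronic barrier met the barrier with zero-point energy within 0.4 kcal/mol in at least four of five counted steps; the same serves for a further step of the class. This step's own sum, 15.2 kcal/mol, misses the computed 15.1 kcal/mol by 0.1 kcal/mol: inside the margin.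

How often such an estimate holds was counted on some computed cases of the class; for further cases it may hold less often.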